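`CC(C)(C)O/[C:1]([CH:2]=[CH2:3])=[CH:11]/[CH:5]=[CH:4]\[CH3:6]>>CC(C)(C)O[C:1](=[CH:2]/[CH3:3])/[CH:11]=[CH:5]\[CH:4]=[CH2:6]`

`O=[N+]([O-])c1ccc(/[C:1]([CH:2]=[CH2:3])=[CH:11]/[CH:5]=[CH:4]\[CH3:6])cc1>>O=[N+]([O-])c1ccc([C:1](=[CH:2]/[CH3:3])/[CH:11]=[CH:5]\[CH:4]=[CH2:6])cc1`

Each of the two reactions drawn here, read from left to right, is a [1,7]-sigmatropic hydrogen shift.

Single change: the group on C1, a tert-butoxy group in the tert-butoxy member and a 4-nitrophenyl group in the 4-nitrophenyl member. Every other atom of the chain is drawn alike in the two. Each molecule is an open-chain conjugated triene, seven carbons long, running C3, C2, C1, C11, C5, C4, C6. C3 is a methylene end, and C6 is a methyl end that carries H6. In the tert-butoxy member, an oxygen links C1 to a tertiary carbon bearing three methyl groups. In the 4-nitrophenyl member, C1 is bonded directly to a benzene ring with a nitro group at the ring position opposite.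

In both members, H6-C3 forms and H6-C6 breaks, so H6 crosses from one end of the chain to the other. Along the chain, C2-C3 drops to a single bond, C1-C2 rises to a double bond, C11-C1 drops to a single bond, C5-C11 rises to a double bond, C4-C5 drops to a single bond and C6-C4 rises to a double bond. The changed group stands on an inner carbon: C1 is neither C3 nor C6 and is next to neither of them, with C2 between it and C3. Each product is a conjugated triene over the same seven carbons, with C3 now a methyl end carrying the former H6, C6 a methylene end, and the group on C1, a carbon of the new C1-C2 double bond.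

Both levels are asked on one set of geometries, optimised at B3LYP-D3(BJ)/def2-SVP; either member's barrier starts from the reactant at its lowest located minimum; at 1.0 kcal/mol or less a gap counts as too close to call; all barriers here are electronic energies in the gas phase.

The tert-butoxy member's barrier stands at 22.9 kcal/mol and the 4-nitrophenyl member's at 21.7 kcal/mol at B3LYP-D3(BJ)/def2-SVP: the two lie 1.2 kcal/mol apart, and the 4-nitrophenyl member has the lower barrier.

At B3LYP-D3(BJ)/def2-TZVP the calculation gives 24.7 kcal/mol for the tert-butoxy member and 23.8 kcal/mol for the 4-nitrophenyl member: the two lie 0.9 kcal/mol apart, too close to call.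

From B3LYP-D3(BJ)/def2-SVP to B3LYP-D3(BJ)/def2-TZVP the tert-butoxy member's barrier moves by +1.8 kcal/mol and the 4-nitrophenyl member's by +2.1 kcal/mol: the gap (the 4-nitrophenyl member's barrier less the tert-butoxy member's) goes from -1.2 kcal/mol to -0.9 kcal/mol and so moves by 0.3 kcal/mol.

For the 164 pairs counted in this class, which 66 reactions make up, a gap moves by 0.2 kcal/mol in the median where a barrier moves by 2.1 kcal/mol (sizes alone), and by 0.4 kcal/mol or less in eight pairs of ten; 102 of the pairs have a gap that is called at B3LYP-D3(BJ)/def2-SVP: at B3LYP-D3(BJ)/def2-TZVP the order is kept in 89 of these, turned round in none and too close to call in 13; this pair is among those counted.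

Should a further pair of this class come up, the gap at B3LYP-D3(BJ)/def2-TZVP is usually found within 0.4 kcal/mol of the gap at B3LYP-D3(BJ)/def2-SVP; a barrier by itself moves by 2.1 kcal/mol in the median, at least twice as far as a gap (0.2 kcal/mol); the 0.4 kcal/mol comes from the spread of the gaps' moves and holds nothing of the error of either level.

For this pair the gap's move is 0.3 kcal/mol: within the 0.4 kcal/mol of eight in ten; the 4-nitrophenyl member has the lower barrier at B3LYP-D3(BJ)/def2-SVP; at B3LYP-D3(BJ)/def2-TZVP the two are too close to call.

How often such an estimate holds was counted on some computed cases of the class; for further cases it may hold less often.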